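The forecaster saw only the drawn structures, the list of bonds that change, and the method to be used; no energy, length or bond order was at hand. The reaction is `O[CH3:3].C[C:6](N)=[O:9]>>C[C:6](N)([OH:9])[CH2:3]O`. As drawn, C3-C6 forms, H3-O9 forms, C3-H3 breaks, and the reacting atoms close a ring of four atoms at the transition state. For naming the molecules, partner A is `[CH3:3]O`, which bears H3 and C3, and partner B is `C[C:6](N)=[O:9]`, which bears C6 and O9.

How high would the barrier be? The forecaster reasoned that a bent hydrogen transfer within a four-membered arrangement should be intrinsically costly. It mistook the carbon-hydrogen bond for an unactivated one, though its position α to oxygen activates it, and reasoned that the bond would be helped only mildly by the neighbouring hydroxyl group. The forecaster argued that the nitrogen lone pair of the amide should make C6 a poor target for attack. The forecaster judged the product to be roughly thermoneutral to mildly uphill, so that the reaction energy would lend little pull. From these points a guessed barrier followed.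

What would the saddle point look like? The forecaster pictured a carbon-carbon distance that would still be long while the hydrogen would be well on its way toward O9. It reasoned that the step would not be downhill, that C3-H3 should be substantially broken and that the carbonyl carbon should be pyramidalized, so it guessed a late transition state.

Now the energies, under one convention: barriers are counted from the separated molecules; unless something else is named they are given in electronic energy, in the gas phase, at ωB97M-V/def2-TZVP//B3LYP-D3(BJ)/def2-SVP. On the geometry level itself the calculation finds a barrier of 73.7 kcal/mol in electronic energy above the separated molecules at B3LYP-D3(BJ)/def2-SVP in the gas phase. With the reference functional the climb comes out as a barrier of 78.8 kcal/mol in electronic energy above the separated molecules at ωB97M-V/def2-TZVP//B3LYP-D3(BJ)/def2-SVP in the gas phase. Concerning this height, the blind forecast of 70.0 kcal/mol for the barrier in electronic energy above the separated molecules at ωB97M-V/def2-TZVP//B3LYP-D3(BJ)/def2-SVP in the gas phase lies 8.8 kcal/mol under the calculated value.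

Where does that cost arise? Splitting the saddle point into its two partners, the analysis assigns 45.5 kcal/mol of electronic energy to distort partner A into its transition-state shape at B3LYP-D3(BJ)/def2-SVP in the gas phase. The amide takes 16.2 kcal/mol of electronic energy to distort partner B into its transition-state shape at B3LYP-D3(BJ)/def2-SVP in the gas phase.

Next the geometry of the four-atom ring. The new carbon-carbon contact appears in the optimised structure as C3-C6 measuring 2.35 Å at the transition state, against C3-C6 measuring 1.54 Å at the product end of the path. The blind forecast of 2.05 Å for C3-C6 at the transition state is 0.30 Å shorter than the calculated value.

The bond to hydrogen starts as C3-H3 measuring 1.11 Å at the reactant end of the path. At the top of the path the structure has C3-H3 measuring 1.59 Å at the transition state, with H3-O9 measuring 1.13 Å. On the C3-H3 stretch, the forecast of 1.45 Å for C3-H3 is 0.14 Å shorter than the calculated value and counts as a hit.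

What moves at the saddle point? The structure has a single imaginary frequency of 1960i cm-1. Within that mode, of the stretching of the three forming and breaking bonds in the imaginary mode, C3-H3 makes up 60%, and of the stretching of the three forming and breaking bonds in the imaginary mode, C3-C6 makes up 0%.

How far have the bonds come? A definition is needed: by bond order is meant the Wiberg bond order in the IAO basis, by charge the IAO charge, at B3LYP-D3(BJ)/def2-SVP. Bond by bond, C3-H3 has made 72% of its change in bond order at the transition state, and C3-C6 has made 26% of its change in bond order. In between, H3-O9 has made 56% of its change in bond order. Over the set, the three forming and breaking bonds have made 51% of their change in bond order on average. As to the place of the saddle point on the path, the blind forecast that the transition state would be late does not hold: the saddle point is central.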